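Two bonds have to be made in `O=[C:7]=[CH:2]Cl.CCC(C)=[C:5]=[O:3]>>CC/C(C)=[C:5]1/[C@H:2](Cl)[C:7](=O)[O:3]1`: C2-C5 and C7-O3. Two double bonds have to give way: C2-C7 drops to a single bond, and C5-O3 drops to a single bond. No pair of bonded atoms comes apart in this step. Each partner brings one of those double bonds. Chloroketene supplies C2-C7, with hydrogen and chlorine on C2 and an unlabelled oxygen on C7. Ethylmethylketene supplies C5-O3, and its C5 is also doubly bonded to the carbon that bears the ethyl and methyl groups. The pairing of the atoms can be read off the product: C2 of chloroketene bonds to C5, and C7 of chloroketene bonds to O3. Going round these atoms, C5 leads to C2, C2 to C7, C7 to O3, and O3 back to C5. The product `CC/C(C)=[C:5]1\[O:3][C:7](=O)[C@H:2]1Cl` therefore holds a four-membered ring of three carbons and one oxygen, a beta-lactone. The unlabelled oxygen stays on C7 as a carbonyl oxygen, and C7 becomes the carbonyl carbon of the lactone. O3, a terminal oxygen in the reactant, becomes the ring oxygen between C5 and C7. The double bond from C5 to the carbon bearing the ethyl and methyl groups is drawn in both the reactant and the product, and in the product it stands outside the ring. C2 ends with four different substituents, namely hydrogen, chlorine, C7 and C5, and it is drawn as a stereocentre. Neither reactant and not the product carries a formal charge.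

Each number in a solvent rests on single points at the gas-phase geometries, in electronic energy at B3LYP-D3(BJ)/def2-SVP, and is set against the gas phase; the barrier is counted from the complex of the two partners; up to 0.5 kcal/mol counts as about the same. For this step the calculation gives a barrier of 22.4 kcal/mol in the gas phase. For acetonitrile, the conductor-like model lowers the barrier by 0.5 kcal/mol; SMD lowers it by 0.8 kcal/mol: the first counts as about the same as in the gas phase. For toluene, the conductor-like model lowers the barrier by 0.2 kcal/mol; SMD lowers it by 0.6 kcal/mol: the first counts as about the same as in the gas phase. Between the two solvents in the conductor-like model the barrier differs by 0.3 kcal/mol, which counts as about the same. The charges are IAO charges. The labelled atoms are C2, the carbon bearing chlorine and hydrogen, C7, the carbonyl carbon of the same partner, C5, the central ketene carbon of the other partner, and O3, the oxygen on C5; at these atoms C2-C5 and C7-O3 form, and C2-C7 and C5-O3 each drop to a single bond. Signs aside, the labelled atoms bear about as much charge at the transition state as at the reactant end of the path. In every 100 steps computed alike whose labelled atoms bear about as much charge, signs aside, at the transition state, acetonitrile in the conductor-like model lowers the barrier in 51, raises it in 16 and leaves it about the same in 33: this step belongs to the 33 with about the same barrier; in SMD acetonitrile lowers this step's barrier.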